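`COc1cc(OC)cc(C(=O)Nc2nc(-c3ccccc3)[c:8]([CH:3]3[CH2:2][CH2:6][N:7]([CH3:1])[CH2:4][CH2:5]3)s2)c1`

A benzene ring with methoxy groups on both meta positions is joined through an amide to the thiazole ring, at the carbon between its nitrogen and sulfur. The thiazole carries a phenyl group on the carbon beside its nitrogen, and it holds the piperidine ring through the bond C8-C3. The piperidine nitrogen N7 bears the methyl group C1. The structure is `COc1cc(OC)cc(C(=O)Nc2nc(-c3ccccc3)[c:8]([CH:3]3[CH2:2][CH2:6][N:7]([CH3:1])[CH2:4][CH2:5]3)s2)c1`. The moving part is the ring C3-C2-C6-N7-C4-C5 itself. What happens here is a piperidine ring leaving its chair. All bonds stay intact along the path. The geometries and energies come from the neural network potential OrbMol v2. The chair is the one in which C1 on N7 is axial and C8 on C3 is equatorial. The ring begins as a chair and ends as a twist-boat.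

The forecaster judged that this was not the best chair of the ring: the thiazole on C3 sat comfortably equatorial, but the axial methyl C1 met axial hydrogens across the ring. A plain saturated ring of this size served as the yardstick, with a sizeable cost to reach the barrier and a smaller one to sit in the twist-boat. Nitrogen was thought to soften both, as its torsions were cheaper and it carried fewer hydrogens to eclipse. Both costs were also expected to fall when counted from this raised start, as twisting moved the methyl outward and released much of its strain. The aryl group on C3 lay far from N7 and was expected to stay pseudo-equatorial at little penalty, while the remote amide and dimethoxyphenyl parts were treated as spectators. The forecast settled on a moderate barrier and a twist-boat somewhat above the start.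

The potential stands in for ωB97M-V with def2-TZVPD. The ring's puckering amplitude goes from 0.56 Å in the chair to 0.55 Å at the saddle and to 0.78 Å in the twist-boat. The sum of the three bond angles at N7 goes from about 335° in the chair to 339° in the transition state and to about 335° in the twist-boat. Values are gas-phase electronic energy, measured from the first minimum. The path begins with a climb of 12.4 kcal/mol to the saddle point. The path was traced from a single initial conformer. The guess for the barrier, 8.5 kcal/mol, came out 3.9 kcal/mol too low. Counted from the start, the final form is 5.2 kcal/mol higher. For the end minus the start the guess came to 3.5 kcal/mol, 1.7 kcal/mol too low. The twist-boat sits behind a return barrier of 7.2 kcal/mol. The step ends short of the opposite chair, which was not calculated. Whether this chair is the lower of the two was not computed.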